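`CC(C)[N+:1]([BH3-:9])=[C:4](C)C>>CC(C)[N:1]([BH2:9])[CH:4](C)C`

`C[C:4](C)=[N+:1](c1c(F)c(F)c(F)c(F)c1F)[BH3-:9]>>C[CH:4](C)[N:1](c1c(F)c(F)c(F)c(F)c1F)[BH2:9]`

The pair shown is made of two reactions of a single class: each time, from left to right as drawn, a hydride shift from boron to carbon in the Lewis adduct of a borane and an imine.

The isopropyl member and the pentafluorophenyl member share one core on the left-hand side: a single molecule in which B9 carries three hydrogen atoms, H9 among them, and is bonded to N1, while N1 is joined by a double bond to C4, which bears two methyl groups. N1 has a positive formal charge and B9 a negative one. The right-hand side of each reaction is also a single molecule, with the same atoms and with no formal charges. There, B9 carries two hydrogen atoms and C4 carries the former H9 beside its two methyl groups. The H9-C4 bond is new, the B9-H9 bond is gone, and C4-N1 drops to a single bond. B9 is bonded to four atoms on the left-hand side and to three on the right-hand side; for C4 the counts are three and four.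

The one group changed between the members stands on N1. In the isopropyl member it is an isopropyl group, and the right-hand side then has two isopropyl groups on N1, one of them built on C4. In the pentafluorophenyl member it is a ring of six carbon atoms with five fluorine atoms, attached through the one ring carbon that bears no fluorine. On both sides of each reaction the group is bonded directly to N1, an atom of the C4-N1 bond, and its attached carbon, B9 and C4 are all neighbours of N1.

Lower means further towards the negative; at 1.0 kcal/mol or less apart, two reaction energies are too close to call; right-hand side less left-hand side, taken between the reactant and the product, each at its lowest located minimum: that is either member's reaction energy; the same structures, those optimised at B3LYP-D3(BJ)/def2-SVP, are used at both levels; gas phase and electronic energy are common to the four reaction energies.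

At M06-2X/def2-TZVP, -24.6 kcal/mol is computed as the reaction energy of the isopropyl member, -28.5 kcal/mol as that of the pentafluorophenyl member: the pentafluorophenyl member is lower in reaction energy by 3.9 kcal/mol.

For the reaction energy at ωB97M-V/def2-TZVP the calculation returns -23.7 kcal/mol for the isopropyl member and -27.0 kcal/mol for the pentafluorophenyl member: the pentafluorophenyl member is lower in reaction energy by 3.3 kcal/mol.

Run the pentafluorophenyl member's reaction forwards and the isopropyl member's backwards, on paper: the energy of that exchange is the pentafluorophenyl member's reaction energy less the isopropyl member's.

Between M06-2X/def2-TZVP and ωB97M-V/def2-TZVP the shifts in reaction energy are +0.9 kcal/mol for the isopropyl member, +1.5 kcal/mol for the pentafluorophenyl member; with its sign, the difference is -3.9 kcal/mol before and -3.3 kcal/mol after the change, 0.6 kcal/mol apart.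

From 95 reactions of this class 130 pairs were formed and counted: 0.2 kcal/mol is the median size of a difference's change, 0.6 kcal/mol that of a reaction energy's shift; in eight pairs out of ten the change is 0.4 kcal/mol or less; a lower member is named at M06-2X/def2-TZVP in 90 pairs; at ωB97M-V/def2-TZVP that member stays lower in 83, gives way in none, and the call is too close in 7; this pair is one of the pairs counted for the class.

If a further pair from the class is to be judged, take the difference as it stands at M06-2X/def2-TZVP and use that value at ωB97M-V/def2-TZVP: eight pairs out of ten stay within 0.4 kcal/mol; the lower member stays the lower in 83 of 90 pairs that can be ranked; a difference changes by 0.2 kcal/mol in the median, a reaction energy on its own shifts by 0.6 kcal/mol: at least twice as much; whether either level is right in itself, these counts do not say.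

The rule, applied to this pair, misses by 0.6 kcal/mol, outside the 0.4 kcal/mol allowed; at M06-2X/def2-TZVP as at ωB97M-V/def2-TZVP, the lower reaction energy belongs to the pentafluorophenyl member.

How often such an estimate holds was counted on some computed cases of the class; for further cases it may hold less often.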